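`COC(=O)c1ccc([C@H:6]2[CH:7]=[CH:8][CH2:5][C:1](=O)[O:4]2)cc1>>COC(=O)c1ccc(/[CH:6]=[CH:7]\[CH:8]=[CH2:5])cc1.O=[C:1]=[O:4]`

`O=[C:1]1[CH2:5][CH:8]=[CH:7][C@H:6](C2CCCC2)[O:4]1>>O=[C:1]=[O:4].C1CCC(/[CH:6]=[CH:7]\[CH:8]=[CH2:5])C1`

One class holds both reactions shown: taken from left to right as drawn, either one is a retro-hetero-Diels-Alder loss of carbon dioxide from a 3,6-dihydro-2-pyranone to a diene.

The ring atoms and their labels are common to the 4-(methoxycarbonyl)phenyl member and the cyclopentyl member. Each left-hand side is one molecule, a six-membered ring made of C1, C5, C8, C7, C6 and O4, with a carbonyl oxygen on C1 and a double bond between C7 and C8. Each right-hand side is two molecules: carbon dioxide, which holds C1 and O4, and an open chain of four carbons, C6, C7, C8 and C5, with a methylene end at C5. Two ring bonds are gone on the right-hand side: C5-C1 breaks and C6-O4 breaks. The right-hand side also has three double bonds that the left-hand side lacks: C5-C8 rises to a double bond, C7-C6 rises to a double bond, and O4-C1 rises to a double bond. C8-C7 drops to a single bond.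

The one group that is changed stands on C6, an atom whose bonds change. On the left-hand side it sits on the ring carbon bonded to O4 and C7; on the right-hand side it sits on the chain end opposite C5. In the 4-(methoxycarbonyl)phenyl member a benzene ring is attached to C6 through one of its carbons, and the ester group stands on the ring carbon opposite, further off from the atoms whose bonds change. In the cyclopentyl member a saturated five-membered ring is attached to C6 through one of its carbons.

One definition serves both members: right-hand side less left-hand side, taken between the separate, relaxed molecules of the two sides; two reaction energies within 1.0 kcal/mol of each other are too close to call; otherwise the more negative one is named as the lower; at neither level is a structure relaxed again: reactants and products stand as optimised at B3LYP-D3(BJ)/def2-SVP; what is compared throughout is the electronic reaction energy in the gas phase.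

For the reaction energy at M06-2X/def2-TZVP the calculation returns -0.8 kcal/mol for the 4-(methoxycarbonyl)phenyl member and 4.6 kcal/mol for the cyclopentyl member; the 4-(methoxycarbonyl)phenyl member's reaction energy is the lower of the two, by 5.4 kcal/mol.

At ωB97M-V/def2-TZVP the reaction energy of the 4-(methoxycarbonyl)phenyl member is 0.4 kcal/mol and that of the cyclopentyl member 4.9 kcal/mol; the 4-(methoxycarbonyl)phenyl member's reaction energy is the lower of the two, by 4.5 kcal/mol.

The cyclopentyl member's reaction energy less the 4-(methoxycarbonyl)phenyl member's equals the energy of an exchange on paper, in which the cyclopentyl member's reaction runs forwards and the 4-(methoxycarbonyl)phenyl member's backwards.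

On going from M06-2X/def2-TZVP to ωB97M-V/def2-TZVP the reaction energy of the 4-(methoxycarbonyl)phenyl member shifts by +1.2 kcal/mol, the one of the cyclopentyl member by +0.3 kcal/mol: the difference goes from +5.4 kcal/mol to +4.5 kcal/mol, a change of 0.9 kcal/mol.

From 306 reactions of this class 387 pairs were formed and counted: signs aside, the median is 0.3 kcal/mol for a reaction energy's shift and 0.3 kcal/mol for a difference's change, and 0.6 kcal/mol bounds the change in eight pairs out of ten; for the 272 pairs that can be ranked at M06-2X/def2-TZVP, the ranking at ωB97M-V/def2-TZVP is the same in 255, reversed in none and too close to call in 17; this pair was itself counted.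

For a pair of the class that was not counted, the difference at M06-2X/def2-TZVP is kept as the estimate at ωB97M-V/def2-TZVP, with 0.6 kcal/mol either way covering eight cases out of ten; the ranking is kept in 255 of 272 ranked pairs; single reaction energies are shifted no more than differences in this class: 0.3 kcal/mol against 0.3 kcal/mol in the median; what is measured is the change of level, not the error of either level.

For this pair the rule is off by 0.9 kcal/mol, a miss outside the 0.6 kcal/mol that covers eight pairs in ten; the 4-(methoxycarbonyl)phenyl member stays the lower member, at M06-2X/def2-TZVP and at ωB97M-V/def2-TZVP.

How often such an estimate holds was counted on some computed cases of the class; for further cases it may hold less often.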